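The forecaster could see the drawn structures, the list of bonds that change, the method and the medium; it could see no energy, no length and no bond order from the calculation. The reactant is `Fc1ccc([C:6]([CH2:5][CH2:3][CH:7]=[CH2:9])=[CH2:1])cc1`, a chain of six carbon atoms with a double bond at either end and a fluorophenyl group on C6. The product is `Fc1ccc([C:6](=[CH2:5])[CH2:1][CH2:9][CH:7]=[CH2:3])cc1`. As drawn, C3-C5 breaks in the middle of the chain, while C9-C1 forms between the two terminal methylene carbons. C9-C7 drops to a single bond, and C7-C3 rises to a double bond. On the other side of the chain, C6-C1 drops to a single bond, and C5-C6 rises to a double bond. C6 is joined both to C5 and to C1, and without the labels both structures read `C=CCCC(=C)c1ccc(F)cc1`, so reactant and product are the same molecule.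

The forecaster reasoned that a reaction whose two ends are the same molecule should have an energy profile symmetric about its highest point. From that symmetry it inferred that the transition state would be central, and that the forming and the breaking bond should have equal lengths there. The forecaster thought that the chair arrangement of the six reacting carbons would be the easy path for an open, flexible chain. For the aryl group the forecaster pictured two effects. It reasoned that both partial bonds would place radical-like character on C6, so that the aryl group there should stabilise the transition state and bring the barrier below that of the unsubstituted chain. It also expected the same stabilisation to pull the transition state toward a more compact form, so that both partial bonds should be shorter than in the unsubstituted case. The fluorine atom, far from the reacting carbons, was thought to matter little.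

The optimised saddle point is a chair in which the reacting atoms form a ring of six, and it carries a single imaginary frequency of 400i cm-1. In that mode, C9-C1 makes up 44% of the stretching of the two forming and breaking bonds in the imaginary mode, and C3-C5 makes up 56% of the stretching of the two forming and breaking bonds in the imaginary mode. The geometry comes next, bond by bond. The new bond shows a C9-C1 distance of 1.79 Å at the transition state, on its way to a C9-C1 distance of 1.54 Å at the product end of the path. The blind forecast of 1.90 Å for C9-C1 at the transition state is 0.11 Å longer than the calculated value and counts as a hit. The bond that is given up starts from a C3-C5 distance of 1.54 Å at the reactant end of the path and shows a C3-C5 distance of 1.81 Å at the transition state. For this second length, the forecast of 1.90 Å for C3-C5 is 0.09 Å longer than the calculated value and counts as a hit.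

How far the electrons have moved is a separate question from how far the atoms have moved. A convention is needed here: the bond orders are of Wiberg's kind, in the IAO basis and the charges are IAO charges, at B3LYP-D3(BJ)/def2-SVP. The calculation finds a C9-C1 bond order of 0.68 at the transition state and a C3-C5 bond order of 0.66. The four bonds along the two three-carbon arms of the ring can be read the same way. One arm has a C7-C3 bond order of 1.32 and a C9-C7 bond order of 1.31. The arm that bears the aryl group has a C5-C6 bond order of 1.27 and a C6-C1 bond order of 1.26. As a measure of progress, the two forming and breaking bonds have made 51% of their change in bond order on average. Regarding the place of the saddle point on the path, the blind forecast that the transition state would be central holds: this is a central transition state.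

The energies remain, and they too need a convention: unless something else is named, an energy here is an electronic energy at ωB97X-D/def2-SVP on geometries from B3LYP-D3(BJ)/def2-SVP in the gas phase, and a barrier is counted from the minimum at the reactant end of the path. Between the two ends the computed profile has a reaction energy of 0.0 kcal/mol in electronic energy between the minima at the two ends of the path at ωB97X-D/def2-SVP//B3LYP-D3(BJ)/def2-SVP in the gas phase. The climb to the chair saddle point is a barrier in electronic energy above the minimum at the reactant end of the path at ωB97X-D/def2-SVP//B3LYP-D3(BJ)/def2-SVP in the gas phase that comes to 34.2 kcal/mol. The blind forecast of 31.0 kcal/mol for the barrier in electronic energy above the minimum at the reactant end of the path at ωB97X-D/def2-SVP//B3LYP-D3(BJ)/def2-SVP in the gas phase lies 3.2 kcal/mol under the calculated value.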